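`[c:4]1([NH:1][C:2]([c:7]2[o:3]c3c([cH:5]2)c(ccc3OC)-c2ccccc2)=[O:6])[c:9](cncc1Cl)Cl`

Around the bond C2-N1 of `[c:4]1([NH:1][C:2]([c:7]2[o:3]c3c([cH:5]2)c(ccc3OC)-c2ccccc2)=[O:6])[c:9](cncc1Cl)Cl` sit the carbonyl oxygen O6 and the ring carbon C7 on the side of C2, and the hydrogen H1 and the pyridine carbon C4 on the side of N1. What happens here is a rotation around the carbon-nitrogen bond of an N-aryl amide. C7 belongs to the furan part of a benzofuran, and the ring oxygen O3 is bonded to it, while C5 is its other ring neighbour. The benzene part of the benzofuran carries a methoxy group and a phenyl group, both remote from the amide. C4 is flanked by ring carbons bearing chlorine, one of which is C9, and the pyridine nitrogen lies opposite C4. Behind energies and structures stands OrbMol v2, a neural network potential. Start and end share every bond, and the drawing leaves the shape open. Which group sits on the side of O6 at each stage? Does the contact between H1 and O3 survive the turn? How far does C2-N1 stretch, and does N1 stay flat? Do the neighbouring bonds N1-C4 and C7-C2 stay still? How high is the saddle point?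

The side of O6 is held by C4 before the turn and by H1 after the turn. Before the turn the torsion angle O6-C2-N1-H1 is about 165°, at the transition state 62°, after the turn about 15°, and at the saddle point the dihedral angle O6-C2-N1-C4 comes to -75°; it is about 5° before the turn and about -170° after the turn. At the transition state both groups on N1 lean toward O6, one on each face of the carbonyl plane. At the saddle point C2-N1 is 1.45 Å; it is 1.38 Å before the turn and 1.38 Å after the turn. C2-O6 is 1.21 Å before the turn, 1.20 Å at the saddle point and 1.21 Å after the turn. The total of the bond angles around N1 reads about 345° at the transition state, against 356° before the turn and 360° after the turn. The contact H1···O3 is 3.4 Å in the transition state, against 2.2 Å before the turn and 3.8 Å after the turn. N1-C4 turns as well on the way: before the turn the departure from flat about N1-C4 is about 60°, at the saddle point about 35°, after the turn about 55°. The departure from flat about C7-C2 reads about 0° in the transition state, against about 5° before the turn and about 15° after the turn. The potential approximates ωB97M-V with def2-TZVPD. The energies complete the answer. Barriers count from the starting form, as gas-phase electronic energy. The path passes over a saddle point 12.7 kcal/mol above the start. One starting conformer stands behind the barrier. Counted from the start, the final form is 2.2 kcal/mol higher, and the same summit gives a barrier of 10.5 kcal/mol for the way back. Just one of the two ways over the top was computed.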